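Which bonds change in the step `C[N-:3][N+:8]#[C:7]c1ccc(F)cc1.c1coc([CH:9]=[O:4])n1>>C[N:3]1[N:8]=[C:7](c2ccc(F)cc2)[O:4][C@H:9]1c1ncco1`, where does its transition state lie, and how high is its barrier?

The answer opens with the frontier orbitals of the two reactants: partner A is `C[N-:3][N+:8]#[C:7]c1ccc(F)cc1`, which bears N3, C7 and N8, and partner B is `[O:4]=[CH:9]c1ncco1`, which bears O4 and C9. Energies are given in free energy (harmonic, 1 atm) at ωB97M-V/def2-TZVP//B3LYP-D3(BJ)/def2-SVP in the gas phase and a barrier is counted from the complex of the two partners, unless something else is named. The calculation places the HOMO of partner A at -5.9 eV at B3LYP-D3(BJ)/def2-SVP, along with the LUMO of partner A at -1.5 eV at B3LYP-D3(BJ)/def2-SVP. Partner B has the HOMO of partner B at -7.6 eV at B3LYP-D3(BJ)/def2-SVP, along with the LUMO of partner B at -2.3 eV at B3LYP-D3(BJ)/def2-SVP. Which pairing of an occupied with an empty orbital has the narrower gap? The gap from the HOMO of partner A to the LUMO of partner B at B3LYP-D3(BJ)/def2-SVP, 3.6 eV, is smaller than the gap from the HOMO of partner B to the LUMO of partner A at B3LYP-D3(BJ)/def2-SVP, 6.1 eV.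

The step drawn here, read from left to right, is a 1,3-dipolar cycloaddition of a nitrile imine to a carbonyl group.

The drawn structures give the bond changes. In partner A, N3 carries a methyl group and the negative charge, N8 carries the positive charge, and C7 bears a fluorophenyl ring. In partner B, C9 carries a hydrogen and a five-membered ring holding oxygen and nitrogen. Two bonds must form, C7-O4 and N3-C9, and they close a five-membered ring of N3, N8, C7, O4 and C9. C7-N8 drops from a triple to a double bond, and O4-C9 drops to a single bond.

Does anything intervene between reactants and product? The path runs in one stage. The saddle point has a single imaginary frequency of 277i cm-1, and there the reacting atoms form a ring of five atoms. How long are the new bonds at this point? The optimised structure has 2.16 Å for C7-O4 and 2.12 Å for N3-C9 at the transition state.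

How far has each bond changed? The bond orders are of Wiberg's kind, in the IAO basis, at B3LYP-D3(BJ)/def2-SVP. The new bonds stand at a bond order of 0.21 for C7-O4 at the transition state and a bond order of 0.33 for N3-C9. The multiple bonds stand at a bond order of 2.12 for C7-N8 and a bond order of 1.56 for O4-C9. Where does this place the saddle point on the path? On average the two forming bonds stand at 27% of their change in bond order, and this is an early transition state.

What does it cost to bend each partner into shape? The electronic distortion energy of partner B at B3LYP-D3(BJ)/def2-SVP in the gas phase, 5.1 kcal/mol, is smaller than that of partner A, 15.5 kcal/mol. Once bent, the two partners meet with an electronic interaction energy of -24.5 kcal/mol between the two distorted partners at the transition state at B3LYP-D3(BJ)/def2-SVP in the gas phase.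

How high is the climb? The calculation gives a barrier that comes to 7.5 kcal/mol in free energy (harmonic, 1 atm) above the complex of the two partners at ωB97M-V/def2-TZVP//B3LYP-D3(BJ)/def2-SVP in the gas phase. Where does the step end? The ring closes with a -47.6 kcal/mol reaction energy in free energy (harmonic, 1 atm) between the minima at the two ends of the path at ωB97M-V/def2-TZVP//B3LYP-D3(BJ)/def2-SVP in the gas phase.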